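Here is the structure you brought: `C(/c1ncccn1)(=N/[N:8]=[C:7](\S)[N:5]1[CH2:3][CH2:4][N:2](c2ncccc2)[CH2:1][CH2:6]1)C`. How high is the barrier for its ring? Start at the methyl group, which sits on a carbon that also holds a pyrimidine ring, joined through the carbon between that ring's nitrogens. This carbon is double-bonded to an unlabelled nitrogen, which is single-bonded to N8, and N8 is double-bonded to C7. C7 holds a sulfur bearing a hydrogen, and it also holds N5, where the saturated ring begins. Follow that ring round and the moving part is C3-C4-N2-C1-C6-N5, with C6 bonded back to N5 and C3 bonded to N5 as well. The motion is a piperazine ring passing out of its chair. At the far side of the ring, N2 holds a pyridine ring through the carbon next to that ring's nitrogen. The origin of energies and structures is the neural network potential OrbMol v2.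

Working blind from the drawing, the forecaster began from the saturated all-carbon ring of the same size, taking its barrier and twist-boat energy as the baseline and then adjusting for the nitrogens. It judged N5 almost flat, like a thiourea nitrogen, with its lone pair shared into the sulfur-bearing C7, and it judged N2 flattened too but still a little pyramidal under the pyridine ring. Flat nitrogens, it reasoned, already held the ring partly eclipsed, and carbon-nitrogen torsions cost less than carbon-carbon ones, so the chair had less to lose on distortion and both energies ought to come down a little. It also weighed the bulky arm at N5 pressing on the hydrogens of C3 and C6, a strain present in the chair that might ease in the twist-boat. Against that it set a small penalty for weakening the link between the pyridine ring and N2 as the ring twisted. It treated the pyrimidine and imine arm as spectators, setting aside any contact between the sulfur-hydrogen and a ring. It committed to a barrier a little under the parent's and a twist-boat well above the chair.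

A chair lies at the start and a twist-boat at the end. The total of the bond angles around N5 moves from about 350° through 354° at the saddle point to about 360°. The departure from flat about C7-N5 measures about 5° in the transition structure. The potential approximates ωB97M-V/def2-TZVPD. In the chair the ring's puckering amplitude is 0.54 Å, at the transition state 0.53 Å, in the twist-boat 0.71 Å. Numbers mean gas-phase electronic energy, measured from the first minimum, except where stated. The calculation finds a barrier of 7.0 kcal/mol in electronic energy. The path started from a single initial conformer. Thermal corrections give 7.0 kcal/mol as the free energy of activation at 298 K (low modes after Grimme). Counted from the start, the final form is 1.8 kcal/mol higher in electronic energy. In free energy at 298 K the end lies at 1.2 kcal/mol against the start. From the final form, the ring faces 5.2 kcal/mol in electronic energy for the reverse step.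

For the barrier in electronic energy the forecast came to 9.5 kcal/mol, 2.5 kcal/mol too high. On the end minus the start in electronic energy the forecaster offered 5.0 kcal/mol, which is 3.2 kcal/mol too high. This is the first leg of a ring inversion; the way on to the other chair was not computed.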